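On seeing the structures, the forecaster thought of a four-centre fragmentation. It reasoned that moving a hydrogen over the very bond that is giving way should make for poor overlap in so small a ring, and it expected the barrier to suffer for that.

The structures themselves are quickly read. The reactant `CN[CH:9]([OH:4])[C:5](C)(C)O` carries a hydroxyl group on C9, made of O4 and H4, and C9 is bonded to C5, a carbon with two methyl groups and a hydroxyl group of its own. On the product side stand `CN[CH:9]=[O:4]` and `C[CH:5](C)O`. Between the two pictures H4-O4 breaks, C5-C9 breaks, and C5-H4 forms. The carbon-oxygen bond C9-O4 rises to a double bond. The four atoms O4, H4, C5 and C9 make up the ring at the saddle point.

The forecaster argued that the substituents should soften the cost. It reasoned that the nitrogen on C9 could share its lone pair with the growing carbonyl group, and that this pull toward the amide should bring the transition state down in energy. The forecaster thought that the methyl and hydroxyl groups on C5 would steady whatever character builds up there as the carbon-carbon bond stretches. It also expected O4 to give up H4 at a smaller price than a simple alcohol would. The forecaster concluded that the barrier should be high for a hydrogen shift but below that of an unsubstituted four-centre case.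

On geometry, the forecaster reasoned that the carbon-carbon bond would have to be considerably stretched before the hydrogen could bridge to C5. It pictured the hydrogen between O4 and C5, and it expected the new bond to carbon to be clearly longer than in the product. The forecaster judged that all three changes would be substantial but incomplete, and it guessed a central transition state.

Now the saddle point as the calculation has it. The geometry there shows lengths of 1.80 Å for C5-H4 and 1.07 Å for H4-O4 and 2.48 Å for C5-C9 at the transition state. A word on terms: by bond order is meant the Wiberg bond order in the IAO basis, by charge the IAO charge, at B3LYP-D3(BJ)/def2-SVP on the data set's geometries. On how far each bond has changed: C5-C9 has made 78% of its change in bond order at the transition state, and C5-H4 has made 22% of its change in bond order. For the bond from oxygen to hydrogen, H4-O4 has made 33% of its change in bond order. Over the whole ring, the three forming and breaking bonds have made 44% of their change in bond order on average. The calculation also gives a charge of -0.10 e on C5 and a charge of 0.30 e on C9.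

For the energies a convention is needed: what follows is electronic energy at B3LYP-D3/TZVP in the gas phase wherever nothing else is named, with each barrier counted from the reactant as the data set optimised it on its own. The RGD1 data set gives the energies, at B3LYP-D3/TZVP; ours, on the set's geometries, are the bond orders and charges, at B3LYP-D3(BJ)/def2-SVP; the set assigned the saddle point to this reaction with a trained classifier, and it reports no path followed from it at a DFT level. The calculation gives a 69.4 kcal/mol barrier in electronic energy at B3LYP-D3/TZVP in the gas phase (above the reactant as the data set optimised it on its own). Between the two sides it gives a reaction energy in electronic energy at B3LYP-D3/TZVP in the gas phase (between the molecules of the two sides, each as the data set optimised it on its own) that comes to -6.8 kcal/mol. The way back has a reverse barrier of 76.1 kcal/mol in electronic energy at B3LYP-D3/TZVP in the gas phase (above the separate products, each as the data set optimised it on its own).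

Now the verdicts, item by item. On the barrier: the blind forecast of 60.0 kcal/mol for the barrier in electronic energy at B3LYP-D3/TZVP in the gas phase (above the reactant as the data set optimised it on its own) lies 9.4 kcal/mol under the calculated value. On the new bond from carbon to hydrogen: the blind forecast of 1.45 Å for C5-H4 at the transition state is 0.35 Å shorter than the calculated value. On the carbon-carbon bond: the forecast of 2.15 Å for C5-C9 is 0.33 Å shorter than the calculated value. On the look of the saddle point: the blind forecast that the transition state would be central holds: the transition state is central.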